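Which groups sit at the reacting atoms of `CC(=O)[N:6]=[S@@:2](C(F)(F)F)[CH2:5][CH:7]=[CH2:4]>>CC(=O)[N:6]([CH2:4][CH:7]=[CH2:5])[S:2]C(F)(F)F`? In the reactant, S2 carries a trifluoromethyl group and an allyl chain, bound to sulfur through the methylene carbon C5. C5 is joined to C7, and C7 is joined to the terminal methylene carbon C4 by a double bond. N6 is doubly bonded to S2 and carries an acetyl group, so its carbonyl carbon stands next to this reacting nitrogen. The step drawn here, read from left to right, is a [2,3] rearrangement of an allyl sulfilimine to an N-allyl sulfenamide.

Which bonds change, and between which atoms? C5-S2 breaks and C4-N6 forms, so the allyl chain leaves sulfur at one end and meets nitrogen at the other. Along the chain, C4-C7 drops to a single bond and C7-C5 rises to a double bond. The bond between sulfur and nitrogen, drawn double in the reactant, is drawn single in the product.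

What does each reacting atom bear in `CC(=O)[N:6]([CH2:4][CH:7]=[CH2:5])[S:2]C(F)(F)F`? N6 now bears the acetyl group, S2 and the methylene carbon C4. S2 bears N6 and the trifluoromethyl group, and C5 is the new terminal methylene carbon.

Gas phase, electronic energies, barriers from the reactant at its lowest located minimum; the geometries come from B3LYP-D3(BJ)/def2-SVP.

The barrier of this step: 7.4 kcal/mol at B3LYP-D3(BJ)/def2-SVP; 17.6 kcal/mol at ωB97M-V/def2-TZVP; the move, +10.2 kcal/mol.

The median move among 70 steps of its class computed alike is +10.6 kcal/mol; eight of ten moves range from +9.0 kcal/mol to +12.0 kcal/mol: this step lies inside that span.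

On a next step computed alike the B3LYP-D3(BJ)/def2-SVP barrier and the class's median together estimate the barrier that ωB97M-V/def2-TZVP would give, allowance 1.6 kcal/mol: in eight of ten cases or more a counted step stayed within the allowance.

With no median added, this step's two barriers, 7.4 kcal/mol and 17.6 kcal/mol, are 10.2 kcal/mol apart; adding the median gives 18.0 kcal/mol and leaves 0.4 kcal/mol: within the allowance.

This step is itself among the 70 steps counted.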